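What can be read off the drawn structures? The furan `CC[c:9]1[cH:8][cH:7][cH:2]o1` carries an ethyl group on C9, next to the ring oxygen, while C2, C7 and C8 each bear a hydrogen. In the alkene `N#C/[CH:3]=[CH:5]\C#N` each of C3 and C5 holds one cyano group. C9-C3 forms and C2-C5 forms. C8-C7 rises to a double bond, and C9-C8, C2-C7 and C3-C5 drop to single bonds. The product is `CC[C@:9]12[CH:8]=[CH:7][C@H:2](O1)[C@@H:5](C#N)[C@H:3]2C#N`, with the oxygen bridging C9 and C2. At the transition state the reacting atoms form a ring of six atoms, and its shape is endo.

How high should the climb be? The forecaster reasoned that two cyano groups would make the alkene electron-poor and that the ethyl-bearing furan would be electron-rich. It expected this pairing to ease the approach. The forecaster thought that the furan's cyclic stabilisation would be given up as C2 and C9 rehybridise, and it expected the barrier to be pushed up by that cost. The forecaster argued that the gain from turning two pi bonds into two sigma bonds would be offset by the same cost and by the oxygen bridge.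

A convention comes before any energy: barriers are counted from the separated molecules; unless something else is named they are given in electronic energy, in the gas phase, at ωB97M-V/def2-TZVP//B3LYP-D3(BJ)/def2-SVP. For this saddle point the calculation gives a 12.3 kcal/mol barrier in electronic energy above the separated molecules at ωB97M-V/def2-TZVP//B3LYP-D3(BJ)/def2-SVP in the gas phase. On the height of the climb, the blind forecast of 19.0 kcal/mol for the barrier in electronic energy above the separated molecules at ωB97M-V/def2-TZVP//B3LYP-D3(BJ)/def2-SVP in the gas phase was 6.7 kcal/mol too high. The blind forecast of -14.0 kcal/mol for the reaction energy in electronic energy between the separate, relaxed molecules of the two sides at ωB97M-V/def2-TZVP//B3LYP-D3(BJ)/def2-SVP in the gas phase was 3.0 kcal/mol too high.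

What becomes of the barrier when the kind of energy changes? As a start, going from electronic energy to electronic energy with zero-point energy at B3LYP-D3(BJ)/def2-SVP in the gas phase raises the barrier, counted from the separated molecules, by 1.2 kcal/mol. Next, going from electronic energy to enthalpy at B3LYP-D3(BJ)/def2-SVP in the gas phase moves the barrier, counted from the separated molecules, by 0.6 kcal/mol, which counts as about the same. The free energy brings a 26.7 kcal/mol barrier in free energy (harmonic, 1 atm) above the separated molecules at ωB97M-V/def2-TZVP//B3LYP-D3(BJ)/def2-SVP in the gas phase. With the low modes treated differently the computed value is a 27.0 kcal/mol barrier in free energy (low modes after Grimme, 1 atm) above the separated molecules at ωB97M-V/def2-TZVP//B3LYP-D3(BJ)/def2-SVP in the gas phase.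

The standard state of a free energy for dissolved species is a fixed concentration of one mole per litre for each species, in place of a fixed gas pressure. Under that convention the same saddle point has a 24.8 kcal/mol barrier in free energy (harmonic, 1 M) above the separated molecules at ωB97M-V/def2-TZVP//B3LYP-D3(BJ)/def2-SVP in the gas phase.

What do other levels give on the same geometries? Side by side, the barrier in electronic energy above the separated molecules in the gas phase, always with the saddle point and the minima on both sides as optimised at B3LYP-D3(BJ)/def2-SVP, comes to 10.8 kcal/mol at B3LYP-D3(BJ)/def2-SVP, 12.9 kcal/mol at M06-2X/def2-TZVP, 8.8 kcal/mol at PBE0-D3(BJ)/def2-TZVP, 12.7 kcal/mol at ωB97X-D/6-311+G(d,p) and 12.3 kcal/mol at ωB97M-V/def2-TZVP.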